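`C/[N+:4]([CH2-:8])=[CH:3]\[C:5](C)=O.C[Se][CH:2]=[CH2:1]>>C[Se][C@H:2]1[C@H:3]([C:5](C)=O)[N:4](C)[CH2:8][CH2:1]1`

`CC(=O)/[CH:3]=[N+:4](\C)[CH2-:8].C[CH:2]=[CH2:1]>>CC(=O)[C@@H:3]1[N:4](C)[CH2:8][CH2:1][C@H:2]1C`

The two reactions shown share their class: either one, taken from left to right as drawn, is a 1,3-dipolar cycloaddition of an azomethine ylide to an alkene.

One swap separates the two: the methylseleno member has a methylseleno group on C2 of the alkene, and the methyl member has a methyl group there. Left-hand side, both members: two molecules, the azomethine ylide and the alkene. In the ylide, C8 is a methylene end with a formal negative charge, bonded to N4, which has a formal positive charge, a methyl group and a double bond to C3. C3 carries an acetyl group through C5. The alkene has its double bond between C1 and C2. Right-hand side, both members: one neutral molecule with a five-membered ring. Its ring atoms are N4, C3, C2, C1 and C8. New on the right are C3-C2 and C8-C1, so two bonds form. C2-C1 drops to a single bond. The carbon-nitrogen double bond of the ylide is a single bond on the right, and the formal charges are gone. The changed group sits directly on C2 on both sides: on an alkene carbon at the left, on a ring carbon at the right. C2 is itself one of the atoms whose bonds change.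

For both members the reaction energy is taken between the separate, relaxed molecules of the two sides, right-hand side less left-hand side; the structures of reactants and products were optimised once, at B3LYP-D3(BJ)/def2-SVP, and both levels use them; lower means more negative or less positive, and a lower member is named only where the two differ by more than 1.0 kcal/mol; the four reaction energies are electronic energies, computed for the gas phase.

At B3LYP-D3(BJ)/def2-SVP, -52.3 kcal/mol is computed as the reaction energy of the methylseleno member, -53.7 kcal/mol as that of the methyl member; the difference comes to 1.4 kcal/mol, and the lower value belongs to the methyl member.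

At B3LYP-D3(BJ)/def2-TZVP the methylseleno member shows a reaction energy of -46.3 kcal/mol, the methyl member one of -47.5 kcal/mol; the two differ by 1.2 kcal/mol, with the methyl member the lower.

Subtracting the methylseleno member's reaction energy from the methyl member's gives the energy of a formal exchange: the methyl member's reaction forwards, the methylseleno member's backwards.

Putting B3LYP-D3(BJ)/def2-TZVP in place of B3LYP-D3(BJ)/def2-SVP shifts the methylseleno member's reaction energy by +6.0 kcal/mol and the methyl member's by +6.2 kcal/mol; the difference reads -1.4 kcal/mol at B3LYP-D3(BJ)/def2-SVP and -1.2 kcal/mol at B3LYP-D3(BJ)/def2-TZVP and so changes by 0.2 kcal/mol.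

Within the class (381 counted pairs from 354 reactions), a pair's difference changes by a median of 0.5 kcal/mol, against 6.7 kcal/mol for a reaction energy alone, both as sizes; in eight pairs out of ten the change is 1.1 kcal/mol or less; a lower member can be named at B3LYP-D3(BJ)/def2-SVP in 298 pairs: at B3LYP-D3(BJ)/def2-TZVP the same member is lower in 260, the other in none, and the call is too close in 38; this pair is part of that count.

Looking ahead to the next pair of this class, the difference at B3LYP-D3(BJ)/def2-SVP serves as the estimate at B3LYP-D3(BJ)/def2-TZVP, to within 1.1 kcal/mol eight times out of ten; the ranking is kept in 260 of 298 ranked pairs; single reaction energies are shifted at least twice as much, 6.7 kcal/mol against 0.5 kcal/mol in the median; the accuracy of either level is not what these counts test.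

Held against that rule, this pair's difference changes by 0.2 kcal/mol, within the rule's 1.1 kcal/mol; at B3LYP-D3(BJ)/def2-SVP as at B3LYP-D3(BJ)/def2-TZVP, the lower reaction energy belongs to the methyl member.

How often such an estimate holds was counted on some computed cases of the class; for further cases it may hold less often.

On the same geometries the more reliable ωB97M-V/def2-TZVP gives reaction energies of -59.9 kcal/mol for the methylseleno member and -61.2 kcal/mol for the methyl member.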